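In `CC(C)/[CH:2]=[S+:3]/[O-:6].C/[CH:8]=[CH:5]/C>>CC(C)[C@@H:2]1[S:3][O:6][C@H:5](C)[C@H:8]1C` two bonds have to form, C2-C8 and O6-C5. C8-C5 drops to a single bond, C2-S3 drops to a single bond, and the atoms C2, S3, O6, C5 and C8 close a five-membered ring. That is the methyl member, with the alkene `C/[CH:8]=[CH:5]/C`. The formyl member keeps the dipole `CC(C)/C=[S+]/[O-]` and takes the alkene `C/[CH:5]=[CH:8]/C=O` as its partner. The one change is the group on C8, where methyl gives way to formyl. This group stands directly on an atom that takes on a new bond, while C5 carries a methyl group in both members. What does this one change do to the barrier? Does the new bond at C8 respond, the new bond at C5, or both?

Throughout, energies are given in electronic energy at ωB97M-V/def2-TZVP//B3LYP-D3(BJ)/def2-SVP in the gas phase, unless something else is named, and a barrier is counted from the separated molecules. In the calculation, going from the methyl member to the formyl member lowers the barrier in electronic energy above the separated molecules at ωB97M-V/def2-TZVP//B3LYP-D3(BJ)/def2-SVP in the gas phase by 3.5 kcal/mol, from 19.2 kcal/mol to 15.7 kcal/mol.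

Now the two transition states, each with its reacting atoms in a ring of five atoms; the formyl member has the exo, s-trans form. The bond to inspect next is the one at C8, where the group stands. At the two saddle points, C2-C8 at the transition state of the methyl member, 2.19 Å, is shorter than that bond at the transition state of the formyl member, 2.32 Å. The bond orders are of Wiberg's kind, in the IAO basis, at B3LYP-D3(BJ)/def2-SVP. On that scale, the share of its change in bond order that C2-C8 has made at the transition state of the formyl member, 32%, is smaller than that at the transition state of the methyl member, 40%. Then comes the other new bond: how has O6-C5 responded to a change made at the opposite alkene carbon? In the optimised structures, O6-C5 at the transition state of the methyl member, 2.27 Å, is longer than that bond at the transition state of the formyl member, 2.02 Å, and the share of its change in bond order that O6-C5 has made at the transition state of the methyl member, 29%, is smaller than that at the transition state of the formyl member, 40%. How far along the path do the two structures stand? The transition state is early in both members. Where the step ends is the next question, and here the reaction energy in electronic energy between the separate, relaxed molecules of the two sides at ωB97M-V/def2-TZVP//B3LYP-D3(BJ)/def2-SVP in the gas phase for the formyl member, -33.6 kcal/mol, is higher than that for the methyl member, -37.9 kcal/mol. In a second reading of the barriers, the barrier in electronic energy above the separated molecules at B3LYP-D3(BJ)/def2-SVP in the gas phase for the formyl member, 4.1 kcal/mol, is lower than that for the methyl member, 8.7 kcal/mol. And how does the barrier go with the C2-C8 distance at the transition state?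

In this pair the lower barrier in electronic energy above the separated molecules at ωB97M-V/def2-TZVP//B3LYP-D3(BJ)/def2-SVP in the gas phase goes with the longer C2-C8 distance at the transition state.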